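The bonds that break in `CC(=O)[C:3]1=[C:7](C)[CH2:6][O:1][C:5](=O)[CH2:8]1>>CC(=O)[C:3]([C:7](C)=[CH2:6])=[CH2:8].O=[C:5]=[O:1]` are C8-C5 and C6-O1. As drawn, from left to right, this step is a retro-hetero-Diels-Alder loss of carbon dioxide from a 3,6-dihydro-2-pyranone to a diene. The reactant `CC(=O)[C:3]1=[C:7](C)[CH2:6][O:1][C:5](=O)[CH2:8]1` is a six-membered ring of five carbons and one oxygen, and going round it gives C3, C7, C6, O1, C5, C8, then back to C3. The double bond of the ring lies between C3 and C7. C3 carries the acetyl group and C7 carries a methyl group. C6 and C8 are methylene carbons: C6 is bonded to the ring oxygen O1, and C8 is bonded to the ester carbon C5. C5 bears a carbonyl oxygen outside the ring, alongside O1 and C8. Along the ring, C8-C5 and C6-O1 lie on either side of O1-C5, and the four-carbon stretch C6, C7, C3, C8 has its double bond at the centre. With the ring open, C8-C3 rises to a double bond, C7-C6 rises to a double bond and C3-C7 drops to a single bond, which gives the open-chain diene `[CH2:6]=[C:7](C)[C:3](=[CH2:8])C(C)=O` with a methylene end at C6 and another at C8. O1-C5 rises to a double bond, and C5, now bonded to its two oxygens alone, leaves as `O=C=O`. The two barriers are taken from the reactant at its lowest located minimum; one level serves throughout, B3LYP-D3(BJ)/def2-SVP, for geometries and harmonic frequencies too; free energies are for an ideal gas at 1 atm, 298.15 K; in this class one molecule passes through the saddle point. The Gibbs free energy of activation is the electronic barrier plus the changes in zero-point energy and thermal enthalpy, plus the entropy term, which is minus the temperature times the change in entropy. This step's barrier: 42.1 kcal/mol in electronic energy, 40.6 kcal/mol in free energy; the correction is -1.5 kcal/mol. 491 steps counted for the class: a median correction of -2.2 kcal/mol, four in five between -2.9 kcal/mol and -1.4 kcal/mol; this step's correction lies inside that range. On a further step of the class take 2.2 kcal/mol off the electronic barrier and keep a margin of 0.8 kcal/mol: that held in at least four of five counted steps. Applied here the rule yields 39.9 kcal/mol, the calculation 40.6 kcal/mol; that leaves 0.7 kcal/mol, which is inside the margin.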